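Where along its path does the saddle point of this step lie, and does it stand with the others of its class: `CN(C)C(=O)[C:8]1=[C:2](Cl)[CH2:5][O:4][C:7](=O)[CH2:9]1>>CN(C)C(=O)[C:8]([C:2](Cl)=[CH2:5])=[CH2:9].O=[C:7]=[O:4]`?

Let us begin at the reactant end of the path, before any bond has started to change. There we have one molecule, `CN(C)C(=O)[C:8]1=[C:2](Cl)[CH2:5][O:4][C:7](=O)[CH2:9]1`, and its ring holds six atoms: going round, C8, C2, C5, O4, C7 and C9. Five of these are carbon, and O4 is oxygen. The step drawn here, read from left to right, is a retro-hetero-Diels-Alder loss of carbon dioxide from a 3,6-dihydro-2-pyranone to a diene.

Now look at what each ring atom carries. C8 and C2 share the ring's carbon-carbon double bond. C2 bears a chlorine atom, and C8 bears the dimethylamide group, attached through that group's carbonyl carbon. C5 is a methylene group lying between C2 and O4. C9 is a methylene group lying between C8 and C7. C7 is a carbonyl carbon: besides its bond to O4 it carries a doubly bonded oxygen atom of its own, and with O4 it makes up the ester link of the ring.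

Next, set the two sides of the arrow against each other. Two bonds break, both of them in the ring: C9-C7 breaks, and C5-O4 breaks. Cutting both divides the ring into two pieces. One piece is C7 with its two oxygen atoms, and it leaves as `O=[C:7]=[O:4]`. O4-C7 rises to a double bond in that molecule. The other piece is a chain of four carbons, C9, C8, C2 and C5. In it, C9-C8 rises to a double bond, C2-C5 rises to a double bond, and C8-C2 drops to a single bond. This gives the diene `[CH2:5]=[C:2](Cl)[C:8](=[CH2:9])C(=O)N(C)C`, whose two methylene ends are C5 and C9. The chlorine atom stays on C2 and the dimethylamide group stays on C8, so both groups stand on the inner carbons of the diene, while the end carbons bear hydrogen atoms alone. No new bond appears between atoms that were apart in the reactant: every other change is a change of order in a bond already present.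

How far have C9-C7 and C5-O4 come at the saddle point?

How far a bond has come means the share that it has made of its change in Wiberg bond order between the path's two ends; energies are electronic, at B3LYP-D3(BJ)/def2-SVP, in the gas phase, counted from the minimum at the reactant end of the path. This step's barrier is 44.3 kcal/mol and its reaction energy -0.8 kcal/mol. The saddle point has C9-C7 at 1.79 Å (bond order 0.59) and C5-O4 at 2.15 Å (bond order 0.30). At the saddle point the two breaking bonds have come 54% of their way on the mean; its class, 409 steps computed alike, has a median of 53%, with eight of ten from 50% to 56%: this step lies inside that span. These steps split at their median reaction energy, -0.4 kcal/mol: the half with the lower reaction energies has its saddle points at a median of 53%, the other half at 54%: within a point of each other: in this class the two halves do not part; this step is of the half with the lower reaction energies. Its class beside two others computed alike, in the order of their median reaction energies; each gives that median and the median of how far the bonds have come at the saddle points: a 1,3-dipolar cycloaddition of a nitrone to an alkyne, 223 steps: -43.3 kcal/mol, 31%; a [3,3]-sigmatropic rearrangement of an allylic imidate to an amide (the Overman type), 90 steps: -19.1 kcal/mol, 45%; this step's class, 409 steps: -0.4 kcal/mol, 53%. Of every 100 steps of this step's class 0 have the bond in C9-C7's place further along at the saddle point, 100 the one in C5-O4's place, and in 0 the two are level or no call can be made; in this step C5-O4 is the further along. A next step of this step's class has 3 points to allow for around the class's median: eight of ten or more of its steps keep within that.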